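The bonds that have to break in `CC[n:2]1[n:8][c:5](-c2ccc(F)cc2)[o:6][c:7]1=O>>CC[N-:2][N+:8]#[C:5]c1ccc(F)cc1.O=[C:7]=[O:6]` are C5-O6 and N2-C7. The step drawn here, read from left to right, is a loss of carbon dioxide from a 1,3,4-oxadiazol-2(3H)-one to a nitrile imine. The reactant is a neutral five-membered ring built from N2, N8, C5, O6 and C7, in which the two nitrogens are neighbours and O6 stands between C5 and C7. N2 carries an ethyl group. C5 carries a phenyl ring with a fluorine para to the point of attachment, and the ring is drawn with a double bond between C5 and N8. C7 carries an exocyclic carbonyl oxygen beside its ring bonds to N2 and O6. Breaking C5-O6 and N2-C7 cuts the ring at two places and divides it into two molecules, one holding N2, N8 and C5, the other holding C7 and O6. No new bond joins two atoms that are unbonded on the reactant side. C7-O6 rises to a double bond, and C7 then has two carbon-oxygen double bonds and no other partner: this molecule is carbon dioxide, and O6 and the former carbonyl oxygen are its two oxygens. The other molecule is an open chain with the ethyl group on N2 at one end and the fluorinated phenyl ring on C5 at the other. C5 and N8 are drawn with a triple bond in this chain. N8 bears a formal positive charge and N2 a formal negative charge, whereas the reactant is drawn with no formal charges. Each reaction energy is taken between the separate, relaxed molecules of the two sides; both levels are run on one set of geometries, from B3LYP-D3(BJ)/def2-SVP; all energies are electronic energies in the gas phase. From M06-2X/def2-TZVP to ωB97M-V/def2-TZVP this step's reaction energy goes from 51.6 kcal/mol to 53.3 kcal/mol: a shift of +1.7 kcal/mol. Within the class, over 111 counted steps, the same change of level shifts the reaction energy by +2.5 kcal/mol in the median, by +1.6 kcal/mol to +3.8 kcal/mol in eight of ten; among those counted, this step lies inside that span. As to a further step of the class, the reaction energy at ωB97M-V/def2-TZVP is estimated as the one at M06-2X/def2-TZVP plus 2.5 kcal/mol, usually to within 1.3 kcal/mol (how far the span above reaches from its median); what the margin covers is the shift's spread among the counted steps, not the error of either level. Worked on this step, 51.6 kcal/mol plus 2.5 kcal/mol makes 54.1 kcal/mol; the calculation at ωB97M-V/def2-TZVP has 53.3 kcal/mol, a gap of 0.8 kcal/mol, inside the margin.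

How often such an estimate holds was counted on some computed cases of the class; for further cases it may hold less often.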